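Class, here is everything the forecaster had in front of it, and you get the same: `Fc1nc(-c2ccc3Oc4cn[c:2](cc4[C@]4(c3c2)N=C(N)OC4)[Cl:3])ccc1.c1c[n-:6]nc1>>c1c2c([C@@]3(N=C(N)OC3)c3cc(ccc3O2)-c2nc(F)ccc2)c[c:2](n1)-[n:6]1nccc1.[Cl-:3]`. What strikes the eye at once? The forecaster thought that C2 should be properly activated by the ring nitrogen right beside it, which could take up the negative charge of the attack. How good a partner is the anion? The forecaster reasoned that the pyrazolide would be a modest nucleophile, since its charge should be delocalized. The forecaster judged that the ring would be only moderately electrophilic, with little help from the ring oxygen or the spiro carbon.

What about the height of the barrier? The forecaster expected the anion to bind strongly to the amino group or to aromatic hydrogens. The forecaster argued that much of that binding would have to be given up to reach C2, and that this should raise the barrier.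

And the transition state? The forecaster reasoned that a clearly exothermic step should favour a fairly early approach of N6. The forecaster argued that the weak nucleophile and the moderately activated ring would demand substantial C2-N6 bonding before chloride could go. C2-Cl3 should then be clearly stretched, in the forecaster's view.

Now you can put all of this against the calculation. What happens here is an attack by an anion at an aromatic carbon that bears a halogen. In the drawing, C2-N6 forms and C2-Cl3 breaks, and the rest of the substrate stands unchanged on both sides. Both energies and geometries stem from the neural network potential OrbMol v2. Values are gas-phase electronic energy, counted from the partners' complex, except where stated.

What does the whole step give? For the two sides you get a reaction energy of -42.8 kcal/mol from the first minimum to the last, where the products lie together as one complex. And how high is the climb? The calculation puts it at a barrier of 21.9 kcal/mol. The blind forecast of 17.0 kcal/mol for the barrier lies 4.9 kcal/mol under the calculated value. The path was traced from a single starting conformer.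

Now look at the saddle point, and first at the bonding there: bond orders (Wiberg) and charges are those of GFN2-xTB. The saddle point shows C2-N6 with a bond order of 0.50 at the saddle point and C2-Cl3 with a bond order of 0.89. What about the lengths of the new bond? In the optimised structure you find a C2-N6 separation of 1.86 Å in the transition structure. The guess of 1.85 Å for C2-N6 is 0.01 Å shorter than the calculated value. The product has C2-N6 at 1.42 Å at the path's product end.

And the breaking bond? Here you have C2-Cl3 of length 1.76 Å at the reactant end of the path and C2-Cl3 at 1.81 Å at the saddle. The forecast of 2.10 Å for C2-Cl3 is 0.29 Å longer than the calculated value. The potential aims to copy ωB97M-V with def2-TZVPD. The energy of the saddle point was lowered by three tenths of a kcal/mol, a correction fitted to DFT on like steps.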